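I look at the drawing first: `Fc1c(F)c(F)c([N:7]=[N+:2]=[N-:8])c(F)c1F.C=CC(=O)[CH:5]=[CH2:4]>>C=CC(=O)[C@@H:5]1[N:8]=[N:2][N:7](c2c(F)c(F)c(F)c(F)c2F)[CH2:4]1`. N7 carries the pentafluorophenyl ring. N2 sits between N7 and N8. C5 carries the carbonyl group, and on the far side of that carbonyl a second vinyl group stays untouched. C4 is the bare methylene end. I commit to the bonds: N7-C4 forms and N8-C5 forms. N7-N2 drops to a single bond, and C4-C5 drops to a single bond. The product holds a new ring of five atoms.

The step drawn here, read from left to right, is a 1,3-dipolar cycloaddition of an azide to an alkene.

From these structures one would expect the five fluorines to lower the azide orbitals. The forecaster reasoned that the carbonyl group should lower the alkene orbitals too. It thought the azide would donate into the alkene. The forecaster expected the azide to give up its linear stabilisation on the way up. The ketone should give up conjugation as well. The forecaster reasoned that two pi bonds would be traded for two sigma bonds and a ring. It expected a clear release of energy, tempered by lost conjugation between the aryl ring and the azide.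

Now I fix my reference. Unless something else is named, barriers are counted from the separated molecules and given in electronic energy, in the gas phase, at ωB97M-V/def2-TZVP//B3LYP-D3(BJ)/def2-SVP. For the saddle point itself, the calculation gives a barrier of 13.4 kcal/mol at ωB97M-V/def2-TZVP//B3LYP-D3(BJ)/def2-SVP in the gas phase, in electronic energy, above the separated molecules. The blind forecast of 18.0 kcal/mol for the barrier in electronic energy above the separated molecules at ωB97M-V/def2-TZVP//B3LYP-D3(BJ)/def2-SVP in the gas phase proved 4.6 kcal/mol too high.

That is one number of several, so I go through the kinds of energy in turn. Zero-point energy comes in next, and I land on a barrier of 14.6 kcal/mol at ωB97M-V/def2-TZVP//B3LYP-D3(BJ)/def2-SVP in the gas phase, in electronic energy with zero-point energy, above the separated molecules. Enthalpy gives a barrier of 14.1 kcal/mol at ωB97M-V/def2-TZVP//B3LYP-D3(BJ)/def2-SVP in the gas phase, in enthalpy, above the separated molecules. Free energy brings me to a barrier of 26.9 kcal/mol at ωB97M-V/def2-TZVP//B3LYP-D3(BJ)/def2-SVP in the gas phase, in free energy (harmonic, 1 atm), above the separated molecules.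

The low modes need a word. The treatment after Grimme gives each vibration an entropy between that of a harmonic oscillator and that of a free rotor, the softer the vibration the closer to the rotor, while zero-point energy and enthalpy stay harmonic. With it I reach a barrier of 28.3 kcal/mol at ωB97M-V/def2-TZVP//B3LYP-D3(BJ)/def2-SVP in the gas phase, in free energy (low modes after Grimme, 1 atm), above the separated molecules.

The standard state is the last switch. The harmonic treatment then gives a barrier of 25.0 kcal/mol at ωB97M-V/def2-TZVP//B3LYP-D3(BJ)/def2-SVP in the gas phase, in free energy (harmonic, 1 M), above the separated molecules. The Grimme treatment gives a barrier of 26.4 kcal/mol at ωB97M-V/def2-TZVP//B3LYP-D3(BJ)/def2-SVP in the gas phase, in free energy (low modes after Grimme, 1 M), above the separated molecules.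

Now I keep the geometries and change the method. Side by side, the barrier in electronic energy above the separated molecules in the gas phase, always with the saddle point and the minima on both sides as optimised at B3LYP-D3(BJ)/def2-SVP, comes to 7.8 kcal/mol at B3LYP-D3(BJ)/def2-SVP, 11.3 kcal/mol at M06-2X/6-31G(d), 12.8 kcal/mol at ωB97X-D/6-311+G(d,p) and 13.4 kcal/mol at ωB97M-V/def2-TZVP. Against the geometry's own level, from B3LYP-D3(BJ)/def2-SVP to M06-2X/6-31G(d)//B3LYP-D3(BJ)/def2-SVP the barrier, counted from the separated molecules, rises by 3.5 kcal/mol; both barriers are in electronic energy in the gas phase. Likewise, from B3LYP-D3(BJ)/def2-SVP to ωB97X-D/6-311+G(d,p)//B3LYP-D3(BJ)/def2-SVP the barrier, counted from the separated molecules, rises by 5.0 kcal/mol; both barriers are in electronic energy in the gas phase.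

Last, I ask where the step leads. The path ends at a reaction energy of -17.4 kcal/mol at B3LYP-D3(BJ)/def2-SVP in the gas phase, in electronic energy, between the minima at the two ends of the path. The step also has a reaction energy of -22.7 kcal/mol at ωB97M-V/def2-TZVP//B3LYP-D3(BJ)/def2-SVP in the gas phase, in electronic energy, between the minima at the two ends of the path. I take a reaction energy of -29.8 kcal/mol at ωB97M-V/def2-TZVP//B3LYP-D3(BJ)/def2-SVP in the gas phase, in electronic energy, between the separate, relaxed molecules of the two sides. The blind forecast of -27.0 kcal/mol for the reaction energy in electronic energy between the separate, relaxed molecules of the two sides at ωB97M-V/def2-TZVP//B3LYP-D3(BJ)/def2-SVP in the gas phase proved 2.8 kcal/mol too high.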